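`[O:2]=[CH2:1].C=[CH:7][NH:8]C(N)=O`

In this case the carbon C1 of formaldehyde carries two hydrogens and a double bond to O2, and nothing else. In the other partner, N8 stands between the carbonyl carbon of a urea and the vinyl carbon C7, and it keeps one hydrogen. C7 carries one hydrogen and a double bond to a terminal methylene carbon. The far side of the urea ends in an amino group that takes no part in the change. The step as drawn is `[O:2]=[CH2:1].C=[CH:7][NH:8]C(N)=O>>C=[CH:7][O:2][CH2:1][NH:8]C(N)=O`. On the right-hand side, C1 is a methylene group between O2 and N8, the vinyl group hangs on O2 through C7, and N8 still bears the urea carbonyl. Comparing the two sides gives the bookkeeping: C1-N8 forms, C7-O2 forms, N8-C7 breaks, and C1-O2 drops to a single bond. At the transition state the reacting atoms C1, O2, C7 and N8 form a ring of four atoms.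

From these structures one would expect a demanding exchange. The forecaster reasoned that a four-center exchange would be poorly suited to concerted orbital overlap. The forecaster thought that the bond from N8 to the vinyl carbon C7 would be strengthened by conjugation with the urea. Both points should weigh on the height of the barrier. The forecaster mistook N8 for the most nucleophilic site, though the urea oxygen and the terminal vinyl carbon are more nucleophilic, and judged C1 a very good electrophile. It was expected that N8 would lean onto C1 first and push electron density onto O2. The forecaster reasoned that the alkoxide-like O2 would then attack C7. The forecaster assumed that a vinyl carbon would release nitrogen only with a replacement partner already arriving. The forecaster concluded that C7-O2 would change before N8-C7 along the path. The forecaster expected the full cost to fall when the conjugated carbon-nitrogen bond was finally stretched, and it judged the transition state to be late. The forecaster judged the nitrogen addition and the exchange at C7 so different in character that the path should run in two stages.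

The path itself can now be followed. The level is B3LYP-D3(BJ)/def2-SVP in the gas phase and the energies are given in electronic energy, unless something else is named; a barrier is counted from the complex of the two partners. By bond order is meant the Wiberg bond order in the IAO basis, by charge the IAO charge. Three contacts within the ring of four atoms are to be watched: C1-N8, C7-O2 and N8-C7. 1% into the stretch of the path in which the bonds change, the electronic energy at B3LYP-D3(BJ)/def2-SVP in the gas phase stands at 7.3 kcal/mol above the complex of the two partners; C1-N8 is 2.39 Å long (bond order 0.11), C7-O2 is 2.80 Å long (0.00), N8-C7 is 1.41 Å long (1.06). The next place to look is the contact between O2 and C7, with the other two bonds beside it. 51% into that stretch the energy stands at 43.1 kcal/mol; C1-N8 is 1.61 Å long (bond order 0.70), C7-O2 is 2.10 Å long (0.14), N8-C7 is 1.54 Å long (0.90). At 51% of that stretch the path is not yet at its end: the energy there lies 52.8 kcal/mol above the minimum at the product end of the path. The calculation gives a reaction energy of -9.7 kcal/mol in electronic energy between the minima at the two ends of the path at B3LYP-D3(BJ)/def2-SVP in the gas phase.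

Where, then, does the transition state lie? The transition state lies at 69% of the stretch of the path in which the bonds change. The blind forecast that the transition state would be late does not hold: judged by how far the bond changes have come, the transition state is central.

How high does this saddle point stand? The climb to it comes out as a 57.4 kcal/mol barrier in electronic energy above the complex of the two partners at B3LYP-D3(BJ)/def2-SVP in the gas phase. Beside it stands a 55.5 kcal/mol barrier in electronic energy above the complex of the two partners at ωB97M-V/def2-TZVP//B3LYP-D3(BJ)/def2-SVP in the gas phase. The blind forecast of 58.0 kcal/mol for the barrier in electronic energy above the complex of the two partners at B3LYP-D3(BJ)/def2-SVP in the gas phase lies 0.6 kcal/mol over the calculated value and counts as a hit.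

Do the bonds change together or one after the other? Along the path C1-N8 changes before C7-O2, and along the path N8-C7 lags behind C1-N8. Measured on the same stretch, C1-N8 reaches half of its change at 40% of the stretch of the path in which the bonds change. C7-O2 reaches half of its change at 71% of that stretch, and N8-C7 reaches half of its change at 71% of that stretch. Regarding the two bonds at C7, the blind forecast that C7-O2 would change before N8-C7 along the path stays open: the calculation does not settle it. As for the shape of the path, the forecast that the path would run in two stages does not hold: along the path the bonds change in one stage.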